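In `C/[C:6](=[N:1]\c1ccoc1)[O:9][c:7]1ccccc1>>C[C:6]([N:1](c1ccoc1)[c:7]1ccccc1)=[O:9]`, which bonds have to be made and broken? C7-N1 has to form and C7-O9 has to break. The step drawn here, read from left to right, is a Chapman rearrangement. What is the reactant, then? It is an imidate, and its centre is C6, a carbon with three partners: a methyl group, O9 through a single bond and N1 through a double bond. What sits on O9? A phenyl ring, and C7 is the ring carbon that carries O9. What sits on N1? A furan ring, five-membered with one ring oxygen, joined to N1 through a ring carbon; on the shorter way round, one further ring carbon separates that attachment point from the ring oxygen. In the reactant, then, N1 has two partners, C6 and that furan carbon. And the product? It is an amide, in which N1 has three partners: C6, the furan carbon and C7 of the phenyl ring. O9 keeps C6 as its one partner, and the two atoms form the carbonyl group of the amide. O9-C6 rises to a double bond, and C6-N1 drops to a single bond. All barriers rest on electronic energies from B3LYP-D3(BJ)/def2-SVP; the structures are the gas-phase ones throughout, and a solvent model is laid on them in single-point calculations; a barrier is counted from the reactant at its lowest located minimum. From the gas phase to a conductor-like polarizable continuum model of acetonitrile this step's barrier goes from 41.9 kcal/mol to 40.7 kcal/mol: a change of -1.2 kcal/mol. Across the 151 steps counted in this class, a median shift of -2.1 kcal/mol is found, and a span of -3.5 kcal/mol to -1.1 kcal/mol for eight of ten; this step, itself counted, lies within that span. With a further step of the class in view, take 2.1 kcal/mol off the value in the gas phase, and the result estimates that step's barrier in the conductor-like model of acetonitrile, in most cases within 1.4 kcal/mol, the span's greatest distance from the median; the margin tells how well the one medium's barrier can stand in for the other's, nothing on the continuum model's accuracy; with 1.4 kcal/mol of margin on 2.1 kcal/mol, eight cases of ten share the sign of the shift, while its size runs from -3.5 kcal/mol to -1.1 kcal/mol. On the present step 41.9 kcal/mol less 2.1 kcal/mol comes out at 39.8 kcal/mol; computed in the conductor-like model of acetonitrile, the barrier is 40.7 kcal/mol; the gap, 0.9 kcal/mol, lies inside the margin; the barrier in the gas phase, left as it is, lies 1.2 kcal/mol from the value computed in the conductor-like model of acetonitrile.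

How often such an estimate holds was counted on some computed cases of the class; for further cases it may hold less often.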